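`[Pd+:6]([c:4]1ccc2c(ccn2C(=O)/C=C/c2ccccc2)c1)(<-[P:2](c1ccccc1)(c1ccccc1)c1ccccc1)<-[OH:5][B-:1](O)(O)[c:3]1cccs1`

On both sides of this step the indole sits on Pd6 through C4, its ring nitrogen still carries the cinnamoyl group, and O5 stays attached to both Pd6 and B1. Here is the step for your notes: `[Pd+:6]([c:4]1ccc2c(ccn2C(=O)/C=C/c2ccccc2)c1)(<-[P:2](c1ccccc1)(c1ccccc1)c1ccccc1)<-[OH:5][B-:1](O)(O)[c:3]1cccs1>>[Pd:6]([c:4]1ccc2c(ccn2C(=O)/C=C/c2ccccc2)c1)(<-[P:2](c1ccccc1)(c1ccccc1)c1ccccc1)([c:3]1cccs1)<-[OH:5][B:1](O)O`. At the start, Pd6 holds C4 and O5, while B1 holds three hydroxyl groups, O5 among them, and the thienyl ring through C3. At the end, B1 holds only its three hydroxyl groups. Pd6 carries triphenylphosphine through P2. What happens here is an aryl transfer from boron to palladium (a transmetalation). This is one step of the cycle, from a complex taken as formed. C3 leaves B1 for Pd6.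

Before any calculation, the forecaster read the start as an ion pair, a formally cationic palladium holding a formally anionic borate through O5, and reasoned that the open site opposite P2 let the electron-rich thienyl ring lean in, with C3 perhaps already loosely touching the metal. To the forecaster, that pre-organisation and the strongly nucleophilic ring argued for a modest barrier, with the ring through Pd6, O5, B1 and C3 adding some strain. The forecaster pictured a fairly early to central saddle point, with the bond from C3 to B1 stretched well past its normal length while the metal approached the ipso carbon from the pi face of the tilting ring. It expected B1 to flatten toward neutral boric acid, O5 to loosen yet stay on the metal opposite the strong donor C4, and the phosphine opposite C3 to lengthen slightly. It treated the indolyl group and its distant amide as spectators. Finally, it judged the step clearly downhill, given charge neutralisation in the gas phase and the strong new metal-carbon bond, partly offset by the weakly held boric acid and by placing C3 opposite P2.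

Now for the calculation. Gas phase and electronic energy hold throughout, and the start of the step is the zero. The level is a learned one: OrbMol v2, a neural network potential that copies ωB97M-V/def2-TZVPD; only one starting conformer was followed. The path passes through a saddle point 11.6 kcal/mol above the start, and the end faces a return barrier of 17.0 kcal/mol. Counted from the start, the final form is 5.4 kcal/mol lower. Pd6-C3 reads 2.11 Å at the saddle point, against 2.35 Å at the start and 2.04 Å at the end. At the start C3-B1 is 1.65 Å, at the saddle point 2.05 Å. Around Pd6, C3 faces P2 and O5 faces C4 at the saddle point. At the saddle point the angle P2-Pd6-C3 is 177°, at the end 177°. Pd6-O5 goes from 2.14 Å at the start to 2.18 Å at the saddle point. Pd6-P2 goes from 2.25 Å at the start to 2.29 Å at the saddle point and to 2.35 Å at the end. Pd6-C4 keeps the value 1.98 Å from start to end.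

Here are the verdicts on the forecast. The forecast of 2.30 Å for the forming bond at the saddle point was 0.19 Å too long. The forecast of 1.90 Å for the breaking bond at the saddle point was 0.15 Å too short. The guess for the barrier, 10.0 kcal/mol, lay 1.6 kcal/mol too low. On end minus start the forecaster said -14.0 kcal/mol, which is 8.6 kcal/mol too low.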